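First the drawing, before any number. The 4-cyanophenyl member is `C[N:8]([SiH3:5])[C:4](c1ccc(C#N)cc1)=[O:7]>>C/[N:8]=[C:4](\c1ccc(C#N)cc1)[O:7][SiH3:5]`. The hydrogen member is `C[N:8]([SiH3:5])[CH:4]=[O:7]>>C/[N:8]=[CH:4]/[O:7][SiH3:5]`. I read the left side of each. N8 carries a methyl group and the silyl group, and it is bonded to C4. C4 is double-bonded to O7. On the right side the silyl group sits on O7. Two bonds to silicon change: Si5-N8 breaks and Si5-O7 forms. As drawn, N8-C4 rises to a double bond and C4-O7 drops to a single bond.

What is the one change? The group on C4. One member has a hydrogen there. The other has a ring with a cyano group para to C4. C4 itself never touches silicon. It is bonded to N8 and to O7, the two atoms that trade the silyl group. The varied group therefore sits next to both of them.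

Now the forecaster's line of thought. The forecaster pictured the nitrogen-carbon-oxygen unit taking on negative charge at the transition state. It mistakenly expected the ring on C4 to accept part of that charge through conjugation, where a hydrogen would offer no such sink; in fact resonance shares the charge between N8 and O7 and cannot carry it into a group on the middle carbon. It reasoned that the ring would compete with nitrogen for the carbonyl in the reactant, and that this would reduce the cost of the shift. The forecaster concluded that the 4-cyanophenyl member would have the lower barrier. It reasoned that the one carbon in between would dilute the effect. The forecaster guessed a figure for the gap between the two members.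

Unless something else is named, an energy here is an electronic energy at ωB97M-V/def2-TZVP on geometries from B3LYP-D3(BJ)/def2-SVP in the gas phase, and a barrier is counted from the reactant at its lowest located minimum. The blind forecast that the 4-cyanophenyl member would have the lower barrier holds: the barrier in electronic energy above the reactant at its lowest located minimum at ωB97M-V/def2-TZVP//B3LYP-D3(BJ)/def2-SVP in the gas phase for the hydrogen member, 13.9 kcal/mol, is higher than that for the 4-cyanophenyl member, 10.8 kcal/mol. On the size of the effect, the blind forecast of 2.0 kcal/mol for the gap by which the 4-cyanophenyl member would lie below the other, both barriers taken in electronic energy above the reactant at its lowest located minimum at ωB97M-V/def2-TZVP//B3LYP-D3(BJ)/def2-SVP in the gas phase, came out 1.1 kcal/mol too small, which counts as a hit. I write the pair down as one statement: the barrier in electronic energy above the reactant at its lowest located minimum at ωB97M-V/def2-TZVP//B3LYP-D3(BJ)/def2-SVP in the gas phase of the 4-cyanophenyl member lies 3.1 kcal/mol below that of the hydrogen member.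

Now I look inside the two transition states. I ask about Si5-O7, then Si5-N8, then how evenly the two bonds go. By bond order is meant the Wiberg bond order in the IAO basis, at B3LYP-D3(BJ)/def2-SVP. The two members are about the same in the mean share of their change in bond order that the two forming and breaking bonds have made, the share of its change in bond order that Si5-O7 has made, the share of its change in bond order that Si5-N8 has made and the synchronicity, all at the transition state.

Next I want the place of the saddle point on the path. The transition state is central in both members.

Then I go to the end of the step, with silicon on O7. The reaction energy in electronic energy between the separate, relaxed molecules of the two sides at ωB97M-V/def2-TZVP//B3LYP-D3(BJ)/def2-SVP in the gas phase for the hydrogen member, 2.6 kcal/mol, and that for the 4-cyanophenyl member, 3.0 kcal/mol, are about the same.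

I return to the two barriers for one closing check, on the geometries' own functional. The barrier in electronic energy above the reactant at its lowest located minimum at B3LYP-D3(BJ)/def2-SVP in the gas phase for the hydrogen member, 16.5 kcal/mol, is higher than that for the 4-cyanophenyl member, 12.4 kcal/mol.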